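Start with what is drawn: `CC[N:3]=[N+:1]=[N-:5].C/[CH:8]=[CH:2]\[N+](=O)[O-]>>CC[N:3]1[N:1]=[N:5][C@H:2]([N+](=O)[O-])[C@@H:8]1C`. What sits on the reacting atoms? On the azide, N3 carries an ethyl group, N1 stands in the middle of the chain, and N5 is the terminal nitrogen with nothing on it. On the alkene, C2 carries the nitro group and C8 carries a methyl group, and those two groups stand cis across the double bond. Which bonds have to change? N3-C8 forms and N5-C2 forms, while N3-N1 drops to a single bond and C8-C2 drops to a single bond. The product is a five-membered ring of N3, N1, N5, C2 and C8.

As drawn, from left to right, this step is a 1,3-dipolar cycloaddition of an azide to an alkene.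

What would you predict from the structures alone? The forecaster reasoned that the nitro group would make the alkene a good acceptor. It mistook N5 for the most nucleophilic end of the azide, which is in fact the substituted nitrogen N3, and it reasoned that N5 should suit C2. The forecaster argued that the methyl group on C8 should suit bond formation from N3. It expected this matching to lower the barrier relative to a plain alkene. The forecaster expected the cis geometry to cost something, and it thought the alkyl azide would bring no extra activation. The forecaster reasoned that trading a carbon-carbon pi bond and the cumulated pi system of the azide for two sigma bonds should be clearly exothermic, and it thought the nitro group would change this little.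

Now for the calculation. The setting, unless another is named: electronic energy, ωB97M-V/def2-TZVP//B3LYP-D3(BJ)/def2-SVP, the gas phase, with a barrier measured from the separated molecules. How high is the climb to the saddle point? The calculation gives a barrier of 16.5 kcal/mol in electronic energy above the separated molecules at ωB97M-V/def2-TZVP//B3LYP-D3(BJ)/def2-SVP in the gas phase. The blind forecast of 17.0 kcal/mol for the barrier in electronic energy above the separated molecules at ωB97M-V/def2-TZVP//B3LYP-D3(BJ)/def2-SVP in the gas phase proved 0.5 kcal/mol too high, which counts as a hit.

Keep the same saddle point and change the kind of energy. With zero-point energy included, you have a barrier of 17.8 kcal/mol in electronic energy with zero-point energy above the separated molecules at ωB97M-V/def2-TZVP//B3LYP-D3(BJ)/def2-SVP in the gas phase. The enthalpy of activation is the heat taken up at constant pressure in going from the reactants to the saddle point, with vibrations and thermal motion counted in. Here you find a barrier of 17.1 kcal/mol in enthalpy above the separated molecules at ωB97M-V/def2-TZVP//B3LYP-D3(BJ)/def2-SVP in the gas phase. The harmonic treatment of free energy brings a barrier of 31.3 kcal/mol in free energy (harmonic, 1 atm) above the separated molecules at ωB97M-V/def2-TZVP//B3LYP-D3(BJ)/def2-SVP in the gas phase. Treat the low modes after Grimme and you have a barrier of 31.4 kcal/mol in free energy (low modes after Grimme, 1 atm) above the separated molecules at ωB97M-V/def2-TZVP//B3LYP-D3(BJ)/def2-SVP in the gas phase. Change the standard state and the harmonic treatment stands at a barrier of 29.4 kcal/mol in free energy (harmonic, 1 M) above the separated molecules at ωB97M-V/def2-TZVP//B3LYP-D3(BJ)/def2-SVP in the gas phase. The Grimme treatment then stands at a barrier of 29.5 kcal/mol in free energy (low modes after Grimme, 1 M) above the separated molecules at ωB97M-V/def2-TZVP//B3LYP-D3(BJ)/def2-SVP in the gas phase.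

Now keep the geometries and change the level. The barrier in electronic energy above the separated molecules in the gas phase, always with the saddle point and the minima on both sides as optimised at B3LYP-D3(BJ)/def2-SVP, comes to 11.1 kcal/mol at B3LYP-D3(BJ)/def2-SVP, 13.8 kcal/mol at M06-2X/6-31G(d), 18.6 kcal/mol at M06-2X/def2-TZVP, 14.5 kcal/mol at ωB97X-D/def2-SVP and 16.5 kcal/mol at ωB97M-V/def2-TZVP. How far does each one sit from the level of the geometry? With B3LYP-D3(BJ)/def2-SVP as the reference, M06-2X/6-31G(d)//B3LYP-D3(BJ)/def2-SVP gives a barrier, counted from the separated molecules, that is 2.7 kcal/mol higher, in electronic energy in the gas phase. Next, with B3LYP-D3(BJ)/def2-SVP as the reference, M06-2X/def2-TZVP//B3LYP-D3(BJ)/def2-SVP gives a barrier, counted from the separated molecules, that is 7.5 kcal/mol higher, in electronic energy in the gas phase. Then, with B3LYP-D3(BJ)/def2-SVP as the reference, ωB97X-D/def2-SVP//B3LYP-D3(BJ)/def2-SVP gives a barrier, counted from the separated molecules, that is 3.4 kcal/mol higher, in electronic energy in the gas phase.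

Where does the step lead? The path ends with a reaction energy of -25.6 kcal/mol in electronic energy between the minima at the two ends of the path at ωB97M-V/def2-TZVP//B3LYP-D3(BJ)/def2-SVP in the gas phase. The geometry's own level yields a reaction energy of -19.7 kcal/mol in electronic energy between the minima at the two ends of the path at B3LYP-D3(BJ)/def2-SVP in the gas phase. The two sides come to a reaction energy of -30.8 kcal/mol in electronic energy between the separate, relaxed molecules of the two sides at ωB97M-V/def2-TZVP//B3LYP-D3(BJ)/def2-SVP in the gas phase. The blind forecast of -31.0 kcal/mol for the reaction energy in electronic energy between the separate, relaxed molecules of the two sides at ωB97M-V/def2-TZVP//B3LYP-D3(BJ)/def2-SVP in the gas phase proved 0.2 kcal/mol too low, which counts as a hit.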